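Given the drawing `Fc1cccc([C:7]([CH:10]=[C:8]=[O:4])=[O:3])c1.C[C:1]#[C:5]C>>C[c:1]1[o:3][c:7](-c2cccc(F)c2)[cH:10][c:8](=[O:4])[c:5]1C`, the forecaster reasoned that O3, C7, C10 and C8 would act as one conjugated four-atom unit and that the alkyne carbons C1 and C5 would be the two-atom partner. The step drawn here, read from left to right, is a [4+2] cycloaddition of an alpha-oxoketene with an alkyne to a 4H-pyran-4-one. Partner A is `[O:4]=[C:8]=[CH:10][C:7](=[O:3])c1cccc(F)c1`, which bears O3, O4, C7, C8 and C10, and partner B is `C[C:1]#[C:5]C`, which bears C1 and C5. Two bonds form, O3-C1 and C8-C5. The product as drawn holds a six-membered ring.

What can be inferred before any calculation? The forecaster judged the central ketene carbon C8 to be the most electrophilic site of the unit. It reasoned that the carbonyl oxygen O3 would be a weak nucleophile that engages only once the ring is nearly closed. C8-C5 should therefore be well advanced at the transition state, and O3-C1 should trail it. The forecaster thought the ketene very reactive and the alkyne only slightly worse than an alkene. It reasoned that bending the linear alkyne and twisting the ketene would still have to be paid for in the barrier. The forecaster thought that two unequal bonds and a strongly exothermic reaction would pull the transition state toward the reactant side. It concluded that the fairly short carbon-carbon bond would make the transition state central.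

Each of these claims needs a number of its own. How long is each forming bond at the transition state? The optimised structure has C8-C5 measuring 1.87 Å at the transition state. The forecast of 2.12 Å for C8-C5 is 0.25 Å longer than the calculated value. The second bond comes out with O3-C1 measuring 2.39 Å. The forecast of 2.60 Å for O3-C1 is 0.21 Å longer than the calculated value. A distance means little until it has a yardstick, and the product supplies one: C8-C5 measuring 1.48 Å at the product end of the path and O3-C1 measuring 1.37 Å.

How much bonding do those distances carry? The charges are IAO charges and the bond orders are of Wiberg's kind, in the IAO basis, at B3LYP-D3(BJ)/def2-SVP. The two forming bonds carry a C8-C5 bond order of 0.48 at the transition state and an O3-C1 bond order of 0.11. C8-C5 stands at 45% of its change in bond order, and O3-C1 stands at 10% of its change in bond order. On average the two forming bonds stand at 28% of their change in bond order. The blind forecast that the transition state would be central does not hold: the transition state is early.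

What of the chain of partner A itself? In the calculation it shows a C7-C10 bond order of 1.22 at the transition state, a C10-C8 bond order of 1.41 and an O3-C7 bond order of 1.59. The alkyne carbons share a C1-C5 bond order of 2.30. Does the path pause anywhere on the way? Along the path the bonds change in one stage.

Which partner supplies the charge, and how much of it moves? Partner B has given up 0.32 e of charge at the transition state, and partner A has taken up 0.32 e of charge at the transition state. Atom by atom, the alkyne carbon C1 goes from -0.06 e on C1 at the reactant end of the path to 0.15 e on C1 at the transition state. The orbitals can be checked as well, with the HOMO of partner B at -6.8 eV at B3LYP-D3(BJ)/def2-SVP and the LUMO of partner A at -2.1 eV at B3LYP-D3(BJ)/def2-SVP. The gap from the HOMO of partner B to the LUMO of partner A at B3LYP-D3(BJ)/def2-SVP, 4.7 eV, is smaller than the gap from the HOMO of partner A to the LUMO of partner B at B3LYP-D3(BJ)/def2-SVP, 8.7 eV.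

Only the energies remain to be known. Energies are given in electronic energy at ωB97M-V/def2-TZVP//B3LYP-D3(BJ)/def2-SVP in the gas phase, unless something else is named, and a barrier is counted from the complex of the two partners. The two ends of the path are separated by a -49.4 kcal/mol reaction energy in electronic energy between the minima at the two ends of the path at ωB97M-V/def2-TZVP//B3LYP-D3(BJ)/def2-SVP in the gas phase. And how high is the climb to the transition state? The calculation gives a 26.7 kcal/mol barrier in electronic energy above the complex of the two partners at ωB97M-V/def2-TZVP//B3LYP-D3(BJ)/def2-SVP in the gas phase. The blind forecast of 22.0 kcal/mol for the barrier in electronic energy above the complex of the two partners at ωB97M-V/def2-TZVP//B3LYP-D3(BJ)/def2-SVP in the gas phase lies 4.7 kcal/mol under the calculated value.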